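What could the forecaster see, and what was hidden? It saw the drawn step, `C[C@@H:7]([OH:1])[C@H:6](O)[CH:9]=O>>C/[CH:7]=[CH:6]\O.O=[CH:9][OH:1]`, the bonds that change, and the method and medium asked for. No energy, no length and no bond order was in front of it.

From the drawing alone the change can be followed. O1, with its hydrogen, sits on C7 in `C[C@@H:7]([OH:1])[C@H:6](O)[CH:9]=O`. C9 is the aldehyde carbon, joined to C6. C9-O1 forms, C6-C9 breaks, C7-O1 breaks, and C6-C7 rises to a double bond. The products are `C/[CH:7]=[CH:6]\O` and `O=[CH:9][OH:1]`. The reacting atoms O1, C7, C6 and C9 form a ring of four atoms at the transition state, and no hydrogen changes its partner.

How did the forecast get from there to its guesses? The forecaster reasoned that a four-centre exchange of two sigma bonds should be costly. It reasoned that the aldehyde carbon could accept the incoming oxygen, and that the hydroxyl group on C6 could support the developing double bond. The forecaster argued that the leaving hydroxyl group would have no assistance, so it expected the barrier to stay high. For C6-C9 it expected a stretch past a normal single bond with some overlap remaining. It expected C9-O1 to be partial in the same way, since O1 would still be detaching from C7. The forecaster judged the overall bond balance to be roughly even, so it expected a central transition state.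

What has to be known before anything else? Whether the structure found is a saddle point at all: the optimised structure has a single imaginary frequency of 580i cm-1. Which stretch carries that mode? In the vibration, of the stretching of the three forming and breaking bonds in the imaginary mode, C7-O1 makes up 48%.

Next, how close has O1 come to the aldehyde carbon? The ring at the saddle point shows a C9-O1 distance of 1.57 Å at the transition state, to be set beside a C9-O1 distance of 1.32 Å at the product end of the path. The blind forecast of 1.90 Å for C9-O1 at the transition state was 0.33 Å too long.

And how far apart are the two carbons? The starting geometry has a C6-C9 distance of 1.52 Å at the reactant end of the path, and the computed saddle point has a C6-C9 distance of 1.73 Å at the transition state. On this carbon-carbon bond, the forecast of 2.05 Å for C6-C9 was 0.32 Å too long. The third bond of the ring goes from a C7-O1 distance of 1.42 Å at the reactant end of the path to a C7-O1 distance of 2.03 Å at the transition state.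

Lengths alone do not say how much bonding is left. A convention is needed: bond orders are Wiberg bond orders in the IAO basis and charges are IAO charges, at B3LYP-D3(BJ)/def2-SVP. By that count, C9-O1 has made 57% of its change in bond order at the transition state, and C6-C9 has made 32% of its change in bond order. For the bond that releases the oxygen, C7-O1 has made 68% of its change in bond order. Averaged over the ring, the three forming and breaking bonds have made 52% of their change in bond order on average. Where on the path does that place the saddle point? The blind forecast that the transition state would be central holds: the saddle point is central.

How high is it? A second convention comes before the answer: energies are given in electronic energy at ωB97M-V/def2-TZVP//B3LYP-D3(BJ)/def2-SVP in the gas phase, unless something else is named, and a barrier is counted from the minimum at the reactant end of the path. The energy balance of the step is a reaction energy in electronic energy between the minima at the two ends of the path at ωB97M-V/def2-TZVP//B3LYP-D3(BJ)/def2-SVP in the gas phase that comes to -6.4 kcal/mol. The climb to the four-membered ring is a barrier in electronic energy above the minimum at the reactant end of the path at ωB97M-V/def2-TZVP//B3LYP-D3(BJ)/def2-SVP in the gas phase that comes to 57.8 kcal/mol. Against that figure, the blind forecast of 62.0 kcal/mol for the barrier in electronic energy above the minimum at the reactant end of the path at ωB97M-V/def2-TZVP//B3LYP-D3(BJ)/def2-SVP in the gas phase was 4.2 kcal/mol too high.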